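How high is the barrier that joins the alkene of the substrate to the cyclopentadiene?

The step, as drawn: `C1COCCN1C(/[CH:1]=[CH:5]/c1c(ncc(c1)Cl)N/C(N)=N\[H])=O.C1[CH:6]=[CH:8][CH:4]=[CH:3]1>>c1(cc([C@H:5]2[C@H:6]3[CH:8]=[CH:4][C@H:3](C3)[C@@H:1]2C(=O)N2CCOCC2)c(N/C(=N\[H])N)nc1)Cl`.

In kind, the step is a Diels-Alder reaction.

Which bonds have to change? Two bonds form, C5-C6 and C1-C3. C5-C1, C6-C8 and C4-C3 each drop to a single bond, and C8-C4 becomes a double bond.

What sits on the reacting atoms? C5 carries a chloropyridine ring, with a guanidine group on the ring carbon next to the one bonded to C5. C1 carries the carbonyl group of a morpholine amide. C6 and C3 are linked through the ring methylene of the cyclopentadiene.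

Now the question from the top: how large is the barrier?

The source of the coordinates and energies is a neural network potential named OrbMol v2. The potential stands in for ωB97M-V with def2-TZVPD. Geometries and energies both include a correction from a small network trained on related steps at the potential's target DFT level.

The two alkene carbons thus carry different groups. How long are the two new bonds at the saddle point? The optimised structure has C5-C6 at 2.22 Å and C1-C3 at 2.19 Å at the saddle. Against these stand a C5-C6 distance of 1.57 Å at the path's product end and a C1-C3 distance of 1.57 Å at the path's end.

How far has each bond changed at the transition state? Throughout, charges and Wiberg bond orders are those of GFN2-xTB. The forming bonds show a C5-C6 bond order of 0.31 in the transition structure and a C1-C3 bond order of 0.33. The alkene carries a C5-C1 bond order of 1.42. The cyclopentadiene shows a C6-C8 bond order of 1.45, a C8-C4 bond order of 1.42 and a C4-C3 bond order of 1.44.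

Which partner gives electrons, and which receives them? The cyclopentadiene has given up electron density at the transition state, and the substrate has taken up electron density at the transition state.

The scale is gas-phase electronic energy, from the two partners' complex.

The calculation finds a barrier that comes to 21.1 kcal/mol. Just one starting conformer and arrangement of the partners was followed.

And where does the step come out? In the calculation this step has a reaction energy of -18.9 kcal/mol from start to end of the path. The carbonyl group on the alkene lies away from the diene (exo), and the other approach is not told here.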